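`[Cl:9][C:5][Cl:1].FC(F)(F)c1ccc([C:8]#[C:2]c2ccccc2)cc1`

Which bonds have to be made and which broken among C5, C8 and C2 in `[Cl:9][C:5][Cl:1].FC(F)(F)c1ccc([C:8]#[C:2]c2ccccc2)cc1>>FC(F)(F)c1ccc([C:8]2=[C:2](c3ccccc3)[C@:5]2([Cl:9])[Cl:1])cc1`?

The step drawn here, read from left to right, is an addition of a singlet carbene to an alkyne (a cyclopropene forms).

Two bonds are new on the product side, C5-C8 and C5-C2. No bond between two atoms is gone as drawn. The C8-C2 triple bond drops to a double bond.

What are the two molecules on the left? The smaller one is dichlorocarbene: its carbon, C5, is bonded to Cl9 and Cl1 and to no other atom. The larger one is a diaryl alkyne, and C8 and C2 are the two carbons of its triple bond.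

What stands on the two alkyne carbons? C8 carries a benzene ring, and that ring bears a trifluoromethyl group at the position para to C8. C2 carries a phenyl ring with no substituent. The two ends of the triple bond are therefore different carbons, and C5 bonds to both of them. Neither C8 nor C2 has a hydrogen atom.

What stands on the right? There is one molecule, and it holds a three-membered ring alongside its two benzene rings. In this molecule C5 has four neighbours: Cl9, Cl1, C8 and C2. C8 and C2 each have three neighbours, one of them the ipso carbon of an aryl ring. No atom of the three-membered ring bears a hydrogen.

Reaction energies are differences between the separate, relaxed molecules of the two sides; only the level of the energy changes: the geometries are those of B3LYP-D3(BJ)/def2-SVP; all energies are electronic energies in the gas phase. This step's reaction energy reads -75.4 kcal/mol at B3LYP-D3(BJ)/def2-SVP and -67.6 kcal/mol at B3LYP-D3(BJ)/def2-TZVP; that is a shift of +7.8 kcal/mol. In this class, with 239 steps counted, the same change of level shifts the reaction energy by +8.1 kcal/mol in the median, by +6.8 kcal/mol to +9.2 kcal/mol in eight of ten; this step, one of those counted, lies inside that span. As to a further step of the class, its reaction energy at B3LYP-D3(BJ)/def2-SVP plus 8.1 kcal/mol stands for the one at B3LYP-D3(BJ)/def2-TZVP, usually to within 1.3 kcal/mol, as far as that span reaches from the median; such a margin covers the move from one level to the other and says nothing of the error left at the second. Worked on this step, -75.4 kcal/mol plus 8.1 kcal/mol makes -67.3 kcal/mol, where B3LYP-D3(BJ)/def2-TZVP gives -67.6 kcal/mol; 0.3 kcal/mol apart, inside the margin.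

How often such an estimate holds was counted on some computed cases of the class; for further cases it may hold less often.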